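`COC(=O)[C:6](C#N)=[N+:2]=[N-:7].CN(C)C(=O)[C:5]#[N:8]`

Note to self: read the drawing properly before touching any energy. One molecule is a diazo compound. Its carbon, C6, carries an ester group and a cyano group, and it is bonded to N2, with N7 at the terminal end of the diazo unit. N2 bears the formal plus charge and N7 the formal minus charge. The other molecule is a nitrile: C5 is triply bonded to N8, and C5 also carries a dimethylamide group through that group's carbonyl carbon. Careful here, there are two nitrile units in the drawing. C6 has a cyano group of its own, and it stands untouched on the right side. The triple bond that takes part is C5-N8.

The whole reaction as drawn: `COC(=O)[C:6](C#N)=[N+:2]=[N-:7].CN(C)C(=O)[C:5]#[N:8]>>COC(=O)[C@:6]1(C#N)[N:2]=[N:7][N:8]=[C:5]1C(=O)N(C)C`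

As drawn, from left to right, this step is a 1,3-dipolar cycloaddition of a diazo compound to a nitrile.

Reading the right side atom by atom: C6 is now bonded to C5, and N7 is now bonded to N8. That closes a ring of five atoms, running C6, N2, N7, N8, C5. Two bonds form, C6-C5 and N7-N8. C6-N2 drops to a single bond. C5-N8 is drawn triple on the left and double on the right. The formal charges on N2 and N7 are gone on the right side, and C6 now carries four single bonds. The ester group and the cyano group stay on C6, and the dimethylamide group stays on C5.

Now for the numbers. What follows is electronic energy at B3LYP-D3(BJ)/def2-SVP in the gas phase wherever nothing else is named, with each barrier counted from the complex of the two partners. Also, by bond order is meant the Wiberg bond order in the IAO basis, by charge the IAO charge.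

Where on the way does the transition state lie?

The transition state comes at 48% of the stretch of the path in which the bonds change.

And how far have the bond changes come by then?

Judged by how far the bond changes have come at the transition state, 44% on average (under 40% early, over 60% late), the transition state is central; the per cent of the stretch says where it lies on the way, which is another measure.

The atoms to look at in this spot are C6 with C5, and N7 with N8. 48% into the stretch of the path in which the bonds change, the electronic energy at B3LYP-D3(BJ)/def2-SVP in the gas phase stands at 33.2 kcal/mol above the complex of the two partners; C6-C5 is 1.94 Å long (bond order 0.47), N7-N8 is 2.08 Å long (0.39).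

How high is the saddle point?

The calculation gives a 33.2 kcal/mol barrier in electronic energy above the complex of the two partners at B3LYP-D3(BJ)/def2-SVP in the gas phase. Right beside it stands a 34.8 kcal/mol barrier in electronic energy above the complex of the two partners at ωB97M-V/def2-TZVP//B3LYP-D3(BJ)/def2-SVP in the gas phase.

Along the path the bonds change in one stage.

One more stop on the path, with the same atoms in view, C6 with C5 and N7 with N8. 76% into the stretch of the path in which the bonds change, the electronic energy at B3LYP-D3(BJ)/def2-SVP in the gas phase stands at 25.0 kcal/mol above the complex of the two partners; C6-C5 is 1.60 Å long (bond order 0.84), N7-N8 is 1.84 Å long (0.70).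

The point at 76% of that stretch is not the path's end: its energy stands 10.5 kcal/mol above the minimum at the product end of the path. The step as a whole carries a reaction energy of 14.5 kcal/mol in electronic energy between the minima at the two ends of the path at B3LYP-D3(BJ)/def2-SVP in the gas phase.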